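For `C[C:5]#[N+:3][CH2-:7].CS/[CH:1]=[CH:4]/C>>CS[C@H:1]1[C:5](C)=[N:3][CH2:7][C@@H:4]1C`, the bonds to make are C5-C1 and C7-C4, and no bond is drawn as breaking. As drawn, from left to right, this step is a 1,3-dipolar cycloaddition of a nitrile ylide to an alkene. The nitrile ylide `[CH2-:7][N+:3]#[C:5]C` has C5 and C7 as its ends: C5 carries a methyl group and is triple-bonded to N3, which has the formal plus charge, and C7 is a methylene end with the formal minus charge. The alkene `C/[CH:4]=[CH:1]/SC` has a methylthio group on C1 and a methyl group on C4, trans across the double bond as drawn, and each of these two carbons carries one hydrogen. C1-C4 drops to a single bond. The product `CS[C@H:1]1[C:5](C)=[N:3][CH2:7][C@@H:4]1C` is a neutral five-membered ring in which C5 is double-bonded to N3, and C1 and C4 are stereocentres. Barriers are heights above the separated molecules; the level is B3LYP-D3(BJ)/def2-SVP throughout, and the kind of energy is electronic; the structures are the gas-phase ones throughout, and a solvent model is laid on them in single-point calculations. This step has a barrier of 5.8 kcal/mol in the gas phase and one of 7.0 kcal/mol in a conductor-like polarizable continuum model of toluene: the change of medium shifts the barrier by +1.2 kcal/mol. Looking at all 166 counted steps of this class, the shifts centre on a median of +1.0 kcal/mol, with eight of ten inside +0.5 kcal/mol to +1.5 kcal/mol; this step, itself counted, lies within that span. If a further step of this class is in question, to get the barrier in the conductor-like model of toluene, add 1.0 kcal/mol to the one in the gas phase, the margin being 0.5 kcal/mol, the span's greatest distance from the median; the margin is as wide as the shift scatters in the class and says nothing of a model's accuracy. On the present step 5.8 kcal/mol plus 1.0 kcal/mol comes out at 6.8 kcal/mol; the calculation in the conductor-like model of toluene gives 7.0 kcal/mol, a distance of 0.2 kcal/mol, inside the margin; without the 1.0 kcal/mol of the rule the gap is 1.2 kcal/mol.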